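We stand at the reactant end of the path, where every bond is still as drawn, and we put the whole step on the board: `CC[CH:6]=[N+:4]=[N-:8].CCS[CH:7]=[CH2:5]>>CCS[C@@H:7]1[C@@H:6](CC)[N:4]=[N:8][CH2:5]1`. As drawn, from left to right, this step is a 1,3-dipolar cycloaddition of a diazo compound to an alkene.

Let us read the left side atom by atom. In the diazo compound, C6 carries an ethyl group and one hydrogen, and it is double-bonded to N4. N4 bears the formal positive charge and is double-bonded in turn to N8, the terminal nitrogen, which bears the formal negative charge. In the alkene, C7 carries one hydrogen and a sulfur atom, and that sulfur holds an ethyl group. C7 is double-bonded to C5, a methylene end.

Now the right side. The atoms C6, N4, N8, C5 and C7 make up a ring of five atoms, with the ethyl group on C6 and the sulfur on C7. So two bonds form: C6-C7 joins the two carbons that bear the substituents, and N8-C5 joins the terminal nitrogen to the methylene end. C6-N4 drops to a single bond, and C7-C5 drops to a single bond as well.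

Three questions go up on the board as we set out from this end of the path: where the transition state lies, how high it stands, and how far the two forming bonds have come there. We fix our terms for the energies: energies are given in electronic energy at B3LYP-D3(BJ)/def2-SVP in the gas phase and a barrier is counted from the complex of the two partners, unless something else is named. For the bonds, the charges are IAO charges and the bond orders are of Wiberg's kind, in the IAO basis.

Where does the transition state lie? The transition state is reached at 44% of the stretch of the path in which the bonds change. Our eyes go to C6-C7 and N8-C5: once 44% of the stretch of the path in which the bonds change lies behind, the electronic energy at B3LYP-D3(BJ)/def2-SVP in the gas phase has come to 15.1 kcal/mol above the complex of the two partners; C6-C7 measures 2.23 Å (bond order 0.35), N8-C5 measures 2.27 Å (0.32).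

How high is the barrier? The calculation gives a barrier that comes to 15.1 kcal/mol in electronic energy above the complex of the two partners at B3LYP-D3(BJ)/def2-SVP in the gas phase. Right beside it stands a barrier that comes to 16.5 kcal/mol in electronic energy above the complex of the two partners at ωB97M-V/def2-TZVP//B3LYP-D3(BJ)/def2-SVP in the gas phase.

And how far have the two forming bonds come at the transition state? At the transition state the two forming bonds stand, on average, at 34% of their change in bond order; under 40% counts as early and over 60% as late, so it is early; the per cent of the stretch measures something else, the place on the way. The path runs in one stage.

Then we read C6-C7 and N8-C5 once more: once 97% of the stretch of the path in which the bonds change lies behind, the electronic energy at B3LYP-D3(BJ)/def2-SVP in the gas phase has come to 19.4 kcal/mol below the complex of the two partners; C6-C7 measures 1.64 Å (bond order 0.93), N8-C5 measures 1.66 Å (0.90). From the point at 97% of that stretch the energy has 9.8 kcal/mol yet to fall to the minimum at the product end of the path. The step comes out with a -29.2 kcal/mol reaction energy in electronic energy between the minima at the two ends of the path at B3LYP-D3(BJ)/def2-SVP in the gas phase. This step's reaction energy is better taken from ωB97M-V/def2-TZVP, which on the same geometries gives -36.6 kcal/mol.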